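What has to happen to the bonds of this five-membered ring for carbon monoxide to come out of it?

The bonds that have to be made and broken can all be read from the drawn reaction, `CCC[C:9]1=[C:8](C)[O:5][C:3](=[O:4])[C:7]1=[O:10]>>CCC[C:9]([C:8](C)=[O:5])=[C:7]=[O:10].[C-:3]#[O+:4]`.

The step drawn here, read from left to right, is a loss of carbon monoxide from a furan-2,3-dione to an alpha-oxoketene.

Let us go through the reactant, `CCC[C:9]1=[C:8](C)[O:5][C:3](=[O:4])[C:7]1=[O:10]`, patiently. Its ring has five atoms: going round, they are O5, C3, C7, C9 and C8. C3 is a carbonyl carbon that carries O4 and is bonded to the ring oxygen O5. C7 is a second carbonyl carbon, carrying O10, and it is directly bonded to C3. C9 and C8 are joined by the ring's carbon-carbon double bond. C9 bears a propyl group, and C8 bears a methyl group as well as O5.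

Two bonds break: O5-C3 and C3-C7. Both are ring bonds and both end at C3, so the ring opens and C3 is then bonded to O4 alone. No pair of atoms that is unbonded in the reactant is bonded in the products. What is made, then, is bond order between atoms that are already joined. C3-O4 rises to a triple bond. O5-C8 rises to a double bond, and C7-C9 rises to a double bond as well. C9-C8 drops to a single bond. C7-O10 is drawn double on both sides.

What is new is an open chain with no ring, `CCC[C:9](=[C:7]=[O:10])[C:8](C)=[O:5]`, in which C9, C7 and O10 form the ketene unit and C8 is a ketone carbon. Beside it stands `[C-:3]#[O+:4]`, with a formal negative charge on C3 and a formal positive charge on O4.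

In this class one molecule passes through the saddle point; level, geometries and harmonic frequencies: B3LYP-D3(BJ)/def2-SVP, gas phase; both barriers count from the reactant at its lowest located minimum.

Vibrations keep half a quantum each even at absolute zero: the zero-point energy; its change on the way to the saddle point goes into the barrier.

A correction of -2.8 kcal/mol leads from 32.5 kcal/mol in electronic energy to 29.7 kcal/mol with zero-point energy.

Over 313 counted reactions of the class: a median of -2.8 kcal/mol, -3.0 kcal/mol to -2.5 kcal/mol for four in five.

What to try on a further reaction of the class: take off 2.8 kcal/mol, allow a margin of 0.3 kcal/mol; at least four cases in five stayed inside that.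

For this reaction the median correction gives 29.7 kcal/mol, the computed barrier 29.7 kcal/mol: a gap of 0.0 kcal/mol, inside the margin.

How often such an estimate holds was counted on some computed cases of the class; for further cases it may hold less often.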